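Question: for the step `N#C[C:7]1=[CH:4]CC[CH:3]=[CH:1]1.C[C:6]#[C:9]C=O>>C[C:6]1=[C:9](C=O)[C@@H:4]2CC[C@H:3]1[CH:1]=[C:7]2C#N`, what barrier and what reaction energy does each of four levels of theory give when all structures are optimised at a single one of them?

Answer: the ring of atoms in which the bonds change at the saddle point has six members: C3, C1, C7, C4, C9 and C6. The molecule `N#C[C:7]1=[CH:4]CC[CH:3]=[CH:1]1` is a six-membered ring with the cyano group on C7, and its double bonds C4-C7 and C1-C3 are joined through the single bond C7-C1. In `C[C:6]#[C:9]C=O`, C6 carries a methyl group, C9 carries an aldehyde group, and a triple bond joins the two. Two bonds form, C4-C9 and C3-C6. C4-C7 drops to a single bond, C1-C3 drops to a single bond, C7-C1 rises to a double bond, and the triple bond C9-C6 becomes a double bond. In the product `C[C:6]1=[C:9](C=O)[C@@H:4]2CC[C@H:3]1[CH:1]=[C:7]2C#N`, C3 and C4 are linked by three bridges of two carbons each: the two methylene groups, the pair C1 and C7, and the pair C6 and C9.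

As drawn, from left to right, this step is a Diels-Alder reaction with an alkyne as the dienophile.

Turning an acyl group about its bond to the alkyne carbon can give more than one saddle point, and only one of them is given here, so its barrier is not shown to be the lowest; a check of eight reactions of amide, aldehyde, trifluoromethyl ketone and diester alkynes (b3lyp-d3bj with def2-svp, up to five starts each) found two to four, the two lowest about the same in height on six, close on two.

The saddle point and the minima on both sides were optimised at B3LYP-D3(BJ)/def2-SVP, and each other level is a single point on those geometries. How high is the barrier at each level, how far apart do the numbers lie, and what reaction energy belongs to each?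

Now the energies: unless the sentence names something else, read every energy as electronic energy at B3LYP-D3(BJ)/def2-SVP in the gas phase and every barrier as measured from the separated molecules. For the level of the geometries, the calculation finds a 12.8 kcal/mol barrier at B3LYP-D3(BJ)/def2-SVP in the gas phase, in electronic energy, above the separated molecules. The whole step comes out with a reaction energy of -57.1 kcal/mol at B3LYP-D3(BJ)/def2-SVP in the gas phase, in electronic energy, between the separate, relaxed molecules of the two sides.

The next level is B3LYP/6-31G(d). Here the step has a 22.7 kcal/mol barrier at B3LYP/6-31G(d)//B3LYP-D3(BJ)/def2-SVP in the gas phase, in electronic energy, above the separated molecules. Its reaction energy is given as a reaction energy of -47.0 kcal/mol at B3LYP/6-31G(d)//B3LYP-D3(BJ)/def2-SVP in the gas phase, in electronic energy, between the separate, relaxed molecules of the two sides. How far apart do the two barriers lie? From B3LYP-D3(BJ)/def2-SVP to B3LYP/6-31G(d)//B3LYP-D3(BJ)/def2-SVP the barrier, counted from the separated molecules, rises by 9.9 kcal/mol; both barriers are in electronic energy in the gas phase.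

Another functional and another basis set come with PBE0-D3(BJ)/def2-TZVP. On the same geometries the calculation yields a 13.6 kcal/mol barrier at PBE0-D3(BJ)/def2-TZVP//B3LYP-D3(BJ)/def2-SVP in the gas phase, in electronic energy, above the separated molecules. For the whole step there is a reaction energy of -60.7 kcal/mol at PBE0-D3(BJ)/def2-TZVP//B3LYP-D3(BJ)/def2-SVP in the gas phase, in electronic energy, between the separate, relaxed molecules of the two sides. And the distance between this barrier and that of the geometries' level? From B3LYP-D3(BJ)/def2-SVP to PBE0-D3(BJ)/def2-TZVP//B3LYP-D3(BJ)/def2-SVP the barrier, counted from the separated molecules, moves by 0.8 kcal/mol: the two values count as about the same; both barriers are in electronic energy in the gas phase.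

That leaves ωB97M-V/def2-TZVP. The step now shows a 19.3 kcal/mol barrier at ωB97M-V/def2-TZVP//B3LYP-D3(BJ)/def2-SVP in the gas phase, in electronic energy, above the separated molecules. The whole step is assigned a reaction energy of -55.7 kcal/mol at ωB97M-V/def2-TZVP//B3LYP-D3(BJ)/def2-SVP in the gas phase, in electronic energy, between the separate, relaxed molecules of the two sides. What lies between this barrier and that of the geometries' level? From B3LYP-D3(BJ)/def2-SVP to ωB97M-V/def2-TZVP//B3LYP-D3(BJ)/def2-SVP the barrier, counted from the separated molecules, rises by 6.5 kcal/mol; both barriers are in electronic energy in the gas phase.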